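I start at the reactant end, with every bond still as drawn. The molecule is `c1cc([C@@H:4]2[CH:5]=[CH:6][CH:8]=[CH:2]2)ccn1`. I see a five-membered carbon ring and a pyridine ring hanging from it. The pyridine ring is attached at C4. C4 also carries H4. Its ring neighbours are C5 on one side and C2 on the other. The ring holds two double bonds, C5-C6 and C8-C2, with C6-C8 as the single bond between them.

Now the product, `c1cc([C:4]2=[CH:5][CH:6]=[CH:8][CH2:2]2)ccn1`. The former H4 sits on C2 there. I go through the bonds one at a time. H4-C4 breaks. H4-C2 forms. C4-C5 rises to a double bond. C6-C8 rises to a double bond. C5-C6 drops to a single bond. C8-C2 drops to a single bond. The pyridine ring stays where it is, on C4. So this is a hydrogen moving from one ring carbon to the one next to it, and the two double bonds move round the ring with it.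

My questions. Where does H4 stand between C4 and C2 as I walk the path? Where does the transition state lie? How high is the top?

I fix my conventions before I read anything. On the bonds, the bond orders are of Wiberg's kind, in the IAO basis and the charges are IAO charges. On the energies, unless something else is named, an energy here is an electronic energy at B3LYP-D3(BJ)/def2-SVP in the gas phase, and a barrier is counted from the minimum at the reactant end of the path.

I take a point on the reactant side of the path. What I look at is H4 and its two carbon partners. In the calculation, 23% into the stretch of the path in which the bonds change, the electronic energy at B3LYP-D3(BJ)/def2-SVP in the gas phase stands at 14.1 kcal/mol above the minimum at the reactant end of the path; H4-C2 is 1.69 Å long (bond order 0.09), H4-C4 is 1.14 Å long (0.76).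

Next I want the place of the saddle point itself. The computed path says that the transition state lies at 51% of the stretch of the path in which the bonds change. How does that read in terms of the bonds? Judged by how far the bond changes have come, the transition state is central. Each of the two bonds to H4 has its own midpoint. H4-C4 reaches half of its change at 51% of the stretch of the path in which the bonds change. H4-C2 reaches half of its change at 55% of that stretch. Does the path pause anywhere between the two ends? The path runs in one stage.

I move on to the product side. Again I watch H4 between C4 and C2. There, 73% into the stretch of the path in which the bonds change, the electronic energy at B3LYP-D3(BJ)/def2-SVP in the gas phase stands at 15.6 kcal/mol above the minimum at the reactant end of the path; H4-C2 is 1.18 Å long (bond order 0.70), H4-C4 is 1.53 Å long (0.17).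

That leaves the height of the top. The path's own level yields a barrier of 22.9 kcal/mol in electronic energy above the minimum at the reactant end of the path at B3LYP-D3(BJ)/def2-SVP in the gas phase. A second energy on the same geometry comes out as a barrier of 24.0 kcal/mol in electronic energy above the minimum at the reactant end of the path at ωB97M-V/def2-TZVP//B3LYP-D3(BJ)/def2-SVP in the gas phase.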